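The forecaster could see the structures and the bonds that change, and it could see no number of the calculation.

The reaction as drawn is `C1C[C@H]([N:8](CCC[CH2:3][Br:7])Cc2onc(-c3cn(nc3)C)c2)[C@H](c2cnn(c2C)C)O1>>o1c(cc(n1)-c1cn(C)nc1)C[N+:8]1([C@H]2CCO[C@H]2c2cnn(C)c2C)[CH2:3]CCC1.[Br-:7]`. The reactant is neutral, and N8 bears three carbon substituents, one of them a four-carbon chain with Br7 on its terminal carbon C3. N8-C3 forms and C3-Br7 breaks. The product is a cation with a five-membered ring that holds one nitrogen, beside a bromide anion. As drawn, the step is a cyclisation in which an amine drives out bromide from its own chain.

What barrier would the structures suggest? The forecaster reasoned that a neutral molecule giving two ions must separate charge. It thought that in the gas phase the only help would come from the attraction within the developing ion pair. It expected ring closure to cost little entropy, and it judged the penalty for a bent approach to be small. The forecaster thought that the groups on N8 would weigh slightly against attack. It argued that the alkyl substitution and the nearby rings should give some stabilisation in return. The forecaster concluded on one figure for the free energy barrier.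

What lengths would go with that? The forecaster pictured a late transition state. It reasoned that bromide would be largely ionic there, so C3-Br7 should be stretched. The forecaster expected N8-C3 to be longer than the final bond but well developed, since the ring tether should hold the nitrogen close.

Now the calculation. The neural network potential OrbMol v2 provided both energies and geometries. The scale is gas-phase free energy (298 K and 1 atm, low modes after Grimme), from the reactant-side minimum.

How high is the climb? The calculation finds a barrier that comes to 26.3 kcal/mol. The blind forecast of 25.0 kcal/mol for the barrier lies 1.3 kcal/mol under the calculated value. The two sides of the step differ by a 10.2 kcal/mol reaction energy between the two end minima, where the products lie together as an ion pair. The barrier belongs to one starting conformer.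

What do the two changing bonds look like at the transition state? The Wiberg bond orders were taken from GFN2-xTB. The computed structure shows a bond order of 0.32 for N8-C3 in the transition structure and a bond order of 0.52 for C3-Br7. By these bond orders, the transition state lies earlier than the forecaster pictured.

Where does the forming bond stand? The product carries N8-C3 at 1.54 Å at the end of the path. The computed saddle point has an N8-C3 length of 2.09 Å at the saddle. The guess of 2.05 Å for N8-C3 is 0.04 Å shorter than the calculated value.

And the breaking bond? The reactant carries a C3-Br7 separation of 1.96 Å at the start of the path. The saddle point has C3-Br7 of length 2.55 Å in the transition state. The guess of 2.60 Å for C3-Br7 is 0.05 Å longer than the calculated value. The potential imitates ωB97M-V with def2-TZVPD. The uphill reaction energy belongs to the gas phase. A polar solvent stabilises the ammonium and bromide ions, and there such a ring closure runs downhill.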